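`CCC[C:3]1=[C:5](C#N)[C:6](=[O:10])[C:4](=[O:1])[O:2]1`

Propyl chain on C3, cyano group on C5, carbonyl oxygens O10 on C6 and O1 on C4: that is the drawing to start from, `CCC[C:3]1=[C:5](C#N)[C:6](=[O:10])[C:4](=[O:1])[O:2]1>>CCC[C:3]([C:5](C#N)=[C:6]=[O:10])=[O:2].[C-:4]#[O+:1]`. The step drawn here, read from left to right, is a loss of carbon monoxide from a furan-2,3-dione to an alpha-oxoketene. The left side is one molecule with a single five-membered ring. Its ring runs O2, C3, C5, C6, C4, and the carbon-carbon double bond of the ring lies between C3 and C5. C4 is bonded to both O2 and C6, and these are the two bonds that break, O2-C4 and C4-C6. No new bond joins two atoms that stand apart on the left. O2-C3 rises to a double bond, giving a ketone carbonyl at C3 with the propyl chain on it. C5-C3 drops to a single bond. C6-C5 rises to a double bond, and C6 then stands between double bonds to C5 and O10, the ketene unit, with the cyano group on C5. C4-O1 rises to a triple bond, and as drawn C4 carries a formal negative charge and O1 a formal positive one. The right side holds two molecules: an open chain with no ring in it, and carbon monoxide, made of C4 and O1 alone. Throughout this class one molecule becomes two; the geometries, the harmonic frequencies and the energies all come from one level, B3LYP-D3(BJ)/def2-SVP in the gas phase; each reaction energy is the difference between the separate, relaxed molecules of the two sides: what the product side has, less what the reactant side has; free energies are for ideal gases at 298.15 K, each species at 1 atm. This step's reaction energy: 23.2 kcal/mol in electronic energy, 7.8 kcal/mol in free energy; the correction is -15.4 kcal/mol. -12.7 kcal/mol is the entropy term by itself: splitting one molecule into two trades vibration for translation and rotation; the remaining -2.7 kcal/mol of the correction comes from zero-point energy and thermal enthalpy. Class aside, over 8,144 computed steps in which one molecule becomes two, none larger than 24 non-hydrogen atoms, the middle one of the corrections is -15.1 kcal/mol; four in five stay between -17.1 kcal/mol and -13.3 kcal/mol; for a similar step of a class not counted here: take 15.1 kcal/mol off its electronic reaction energy; margin 2.0 kcal/mol. That margin comes from the steps counted, most of which lose a small molecule, and does not hold for every class: many steps that split a molecule take off about 18 kcal/mol. The 350 steps counted for this class have their median correction at -15.7 kcal/mol, and four in five of the corrections lie between -16.2 kcal/mol and -14.9 kcal/mol; this step lies inside that range. For a further step of the class: take 15.7 kcal/mol off its electronic reaction energy to obtain the one in free energy; margin 0.8 kcal/mol (how far that range reaches from its median); it is the correction's spread that the margin measures: how accurate the reaction energy is at this level is another matter. On this step the coarser rule gives 8.1 kcal/mol against 7.8 kcal/mol computed: 0.3 kcal/mol apart, inside the coarser rule's margin of 2.0 kcal/mol. The class's rule on this step: 23.2 kcal/mol less 15.7 kcal/mol gives 7.5 kcal/mol, 0.3 kcal/mol from the computed 7.8 kcal/mol, inside the class's margin of 0.8 kcal/mol; here the two rules come equally near. With the geometries unchanged, a better level, ωB97M-V/def2-TZVP, gives this step an electronic reaction energy of +15.4 kcal/mol.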